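`O=[N+]([O-])c1cccc([C:1]2=[CH:4][CH:8]=[CH:6][CH2:2][S:9](=O)(=O)[CH2:7]2)c1>>O=[N+]([O-])c1cccc([C:1](/[CH:4]=[CH:8]\[CH:6]=[CH2:2])=[CH2:7])c1.O=[S:9]=O`

`CO[C:1]1=[CH:4][CH:8]=[CH:6][CH2:2][S:9](=O)(=O)[CH2:7]1>>CO[C:1](/[CH:4]=[CH:8]\[CH:6]=[CH2:2])=[CH2:7].O=[S:9]=O`

Taken from left to right as drawn, the one reaction is a cheletropic loss of sulfur dioxide from a 2,7-dihydrothiepine 1,1-dioxide to a hexa-1,3,5-triene whose middle double bond is cis along the chain and so is the other.

One group separates the 3-nitrophenyl member from the methoxy member. On C1, the 3-nitrophenyl member carries a 3-nitrophenyl ring, joined through a ring carbon, and the methoxy member carries a methoxy group, joined through its oxygen. On the left-hand side of each member stands one molecule: a seven-membered ring with a sulfur atom in it, and that sulfur bears two oxygens. On the right-hand side stand two molecules: an open-chain triene that carries the group, and sulfur dioxide.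

The same bonds change in both members. C2-S9 breaks, and C7-S9 breaks. C2-C6 rises to a double bond, C8-C4 rises to a double bond, and C1-C7 rises to a double bond. C6-C8 drops to a single bond, and C4-C1 drops to a single bond. C2 and C7 are the two ends of the chain on the right-hand side.

The group therefore sits directly on an atom whose bonds change. On the left-hand side, C1 is a ring atom with a double bond to C4 and a single bond to C7, and C7 is bonded to S9, which places the group next to an atom that holds sulfur. On the right-hand side, the group is on C1 of the triene, an inner chain carbon with a double bond to the end carbon C7 and a single bond to C4. In the 3-nitrophenyl member, the nitro group stands further off, on the phenyl ring.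

Right-hand side less left-hand side, taken between the separate, relaxed molecules of the two sides: that is either member's reaction energy; reactants and products keep their gas-phase structures, and the solvent model is applied to these in a single-point calculation; lower means further towards the negative; at 1.0 kcal/mol or less apart, two reaction energies are too close to call; only the medium changes; the reaction energies stay electronic and at B3LYP-D3(BJ)/def2-SVP.

The reaction energies in the gas phase are 17.1 kcal/mol (the 3-nitrophenyl member) and 12.8 kcal/mol (the methoxy member): the methoxy member is lower in reaction energy by 4.3 kcal/mol.

In a conductor-like polarizable continuum model of toluene, 18.4 kcal/mol is computed as the reaction energy of the 3-nitrophenyl member, 14.4 kcal/mol as that of the methoxy member; the two differ by 4.0 kcal/mol, with the methoxy member the lower.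

The difference, the methoxy member's reaction energy less the 3-nitrophenyl member's, is what a formal exchange would cost or give: the methoxy member's reaction forwards together with the 3-nitrophenyl member's backwards.

As the medium changes, the 3-nitrophenyl member's reaction energy shifts by +1.3 kcal/mol, the methoxy member's by +1.6 kcal/mol; the difference was -4.3 kcal/mol and becomes -4.0 kcal/mol: a change of 0.3 kcal/mol.

Within the class (128 counted pairs from 92 reactions), 0.2 kcal/mol is the median size of a difference's change, 1.6 kcal/mol that of a reaction energy's shift; in eight pairs out of ten the change is 0.4 kcal/mol or less; a lower member is named in the gas phase in 82 pairs; in the conductor-like model of toluene that member stays lower in 75, gives way in none, and the call is too close in 7; that count includes this pair.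

On a further pair from this class, take the difference as it stands in the gas phase and use that value in the conductor-like model of toluene: eight pairs out of ten stay within 0.4 kcal/mol; the lower member stays the lower in 75 of 82 pairs that can be ranked; single reaction energies are shifted at least twice as much, 1.6 kcal/mol against 0.2 kcal/mol in the median; the counts compare one setting with the other and give no verdict on the continuum model.

Carried over unchanged, this pair's difference would be off by 0.3 kcal/mol, within the 0.4 kcal/mol allowed; the methoxy member stays the lower member, in the gas phase and in the conductor-like model of toluene.

How often such an estimate holds was counted on some computed cases of the class; for further cases it may hold less often.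

With the geometries unchanged, a better level, ωB97M-V/def2-TZVP, gives gas-phase reaction energies of +23.3 kcal/mol for the 3-nitrophenyl member and +21.4 kcal/mol for the methoxy member.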